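The groups at the reacting atoms can be read off the drawing: `C[N@@+:8](c1cccnc1)([CH2:2][C:5]#[CH:1])[O-:4]>>C[N:8](c1cccnc1)[O:4][CH:1]=[C:5]=[CH2:2]`. The step drawn here, read from left to right, is a [2,3] shift of propargylamine N-oxides to O-allenyl hydroxylamines. In the reactant, N8 carries a formal positive charge and four different substituents: a methyl group, a pyridine ring joined through a carbon meta to the ring nitrogen, O4, and the methylene carbon C2. N8 is drawn with a defined configuration. O4 is bonded to N8 alone and carries the formal negative charge. C2 bears two hydrogens and is joined to C5, and C5 is triply bonded to C1, the alkyne end, which bears one hydrogen. The atoms O4, N8, C2, C5 and C1 make up an open chain in that order. The C2-N8 bond breaks and the C1-O4 bond forms. Within the carbon chain, C1-C5 drops to a double bond and C5-C2 rises to a double bond. In the product, `[CH2:2]=[C:5]=[CH:1][O:4][N:8](C)c1cccnc1`, O4 links N8 to C1, and neither atom bears a formal charge. C1 now carries O4 and one hydrogen, C5 stands between two double bonds, and C2 is a terminal methylene end. Both barriers count from the reactant at its lowest located minimum, at B3LYP-D3(BJ)/def2-SVP, with geometries and harmonic frequencies of that level, as an ideal gas at 298.15 K and 1 atm; in this class one molecule passes through the saddle point. A Gibbs free energy of activation adds to the electronic barrier the changes in zero-point energy, thermal enthalpy and, times minus the temperature, entropy. A correction of -2.2 kcal/mol leads from this step's barrier of 12.7 kcal/mol in electronic energy to 10.5 kcal/mol in free energy. By itself the entropy term is -0.5 kcal/mol: on one molecule's way to the saddle point, translation and nearly all rotation stay as they were. The class is counted over 36 steps: their median correction is -1.8 kcal/mol, and four in five of them fall between -2.1 kcal/mol and -0.8 kcal/mol; the step told here lies under that range. Taking 1.8 kcal/mol off the electronic barrier of each of these steps gave the one in free energy to within 1.0 kcal/mol in at least four cases in five: the margin to keep. 12.7 kcal/mol less 1.8 kcal/mol leaves 10.9 kcal/mol; computed: 10.5 kcal/mol; the gap, 0.4 kcal/mol, lies inside the margin; the margin is the longer of that range's two sides from the median, so a step beyond the end nearer the median can still lie inside it. This step's electronic barrier is better taken from ωB97M-V/def2-TZVP, which on the same geometries gives 22.7 kcal/mol.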